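`COC(=O)[C:5](S(C)(=O)=O)=[N+:7]=[N-:9].C[C:2]#[C:3]Br`

The bonds to find in this drawing are C5-C3 and N9-C2, both new, and no bond breaks: `COC(=O)[C:5](S(C)(=O)=O)=[N+:7]=[N-:9].C[C:2]#[C:3]Br>>COC(=O)[C@:5]1(S(C)(=O)=O)[N:7]=[N:9][C:2](C)=[C:3]1Br`. The step drawn here, read from left to right, is a 1,3-dipolar cycloaddition of a diazo compound to an alkyne. The diazo compound is `COC(=O)[C:5](=[N+:7]=[N-:9])S(C)(=O)=O`. Its C5 carries a methyl ester, joined through the carbonyl carbon, and a methylsulfonyl group, joined through sulfur. C5 is double-bonded to N7, and N7 is double-bonded to N9; N7 bears the formal positive charge and N9 the formal negative charge. The alkyne is `C[C:2]#[C:3]Br`, with C2 and C3 joined by the triple bond. C2 bears a methyl group and C3 bears bromine. The new bond C5-C3 joins the diazo carbon to the bromine-bearing alkyne carbon, and the new bond N9-C2 joins the end nitrogen to the methyl-bearing alkyne carbon. C5-N7 drops to a single bond, and C3-C2 drops from a triple to a double bond. The product `COC(=O)[C@:5]1(S(C)(=O)=O)[N:7]=[N:9][C:2](C)=[C:3]1Br` is a ring of five atoms, C5, N7, N9, C2 and C3, and it carries neither formal charge. In it C5 is a stereocentre, bonded to N7, C3, the ester carbon and sulfur, and it is drawn as one configuration. At the saddle point the reacting atoms form a ring of five atoms, and the ester carbonyl on C5 is s-trans. One level serves throughout, B3LYP-D3(BJ)/def2-SVP, and the energies are electronic; nothing was optimised in a solvent model: the gas-phase geometries are kept, and the energy in such a model is computed on them as they are; a barrier is counted from the separated molecules. This step's barrier is 16.6 kcal/mol in the gas phase and 18.0 kcal/mol in a conductor-like polarizable continuum model of toluene; the shift with the change of medium is +1.4 kcal/mol. With 739 steps of this class counted, the shifts centre on a median of +1.0 kcal/mol, with eight of ten inside +0.1 kcal/mol to +1.7 kcal/mol; this step, itself counted, lies within that span. When a further step of the class is taken up, add 1.0 kcal/mol to the value in the gas phase, and the result estimates that step's barrier in the conductor-like model of toluene, plus or minus 0.9 kcal/mol (so far does the span reach from its median); the margin is on the shift alone, not on how true the continuum model is; more than half of the median shift is margin here (0.9 kcal/mol of 1.0 kcal/mol): the direction carries to a further step, the size much less so. For the step at hand, 16.6 kcal/mol plus 1.0 kcal/mol gives 17.6 kcal/mol; the calculation in the conductor-like model of toluene gives 18.0 kcal/mol, so that 0.4 kcal/mol lies between the two, inside the margin; without the 1.0 kcal/mol of the rule the gap is 1.4 kcal/mol.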